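To the forecaster the two drawn molecules pictured a cycloaddition in which a three-atom unit with a positive oxygen in the middle would add across a triple bond. The structures themselves show this much: partner A is `[CH2-:3]/[O+:7]=[CH:8]\C`, which bears C3, O7 and C8, and partner B is `C[C:5]#[C:2]Br`, which bears C2 and C5. In `C/[CH:8]=[O+:7]\[CH2-:3]` the oxygen O7 bears the formal positive charge, the methylene carbon C3 bears the formal negative charge, and C8 carries a methyl group and one hydrogen. In `C[C:5]#[C:2]Br` the carbon C2 carries the bromine atom and C5 carries a methyl group. The product `C[C@H:8]1[O:7][CH2:3][C:5](C)=[C:2]1Br` holds a five-membered ring with one oxygen atom in it. To reach it, C8-C2 forms and C3-C5 forms, C2-C5 drops to a double bond, and C8-O7 drops to a single bond.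

The forecaster reasoned that an ylide of this kind would be among the most reactive of its family, and that the spacing between its occupied frontier orbital and the empty orbital of the alkyne would be small. It thought that the bromine atom would pull the empty orbital of the alkyne down, while the methyl group on C5 was thought to work slightly against that. The forecaster assumed that the cost of bringing the two molecules to each other would be largely paid once the complex exists. From these points a low barrier was expected.

On the geometry, the forecaster argued that C3 would carry the larger share of the nucleophilic orbital, being the end of the ylide with no carbon substituent. It reasoned that C5 would become an electrophilic site through the inductive pull of the bromine atom on the neighbouring carbon, so that the contact of C3 with C5 should be the shorter of the two. The forecaster thought that the methyl group on C8 would hinder that end and spread its charge. It thought that the bromine atom on C2 would hinder the other side of the same contact, so that C8 and C2 should still stand further apart. The forecaster inferred that a very exothermic ring closure with a low barrier would place the saddle point early, with both distances expected to be long.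

The optimised saddle point comes next, and its geometry is taken one contact at a time. The calculation locates C8-C2 at 2.63 Å at the transition state. On this contact, the forecast of 2.50 Å for C8-C2 is 0.13 Å shorter than the calculated value and counts as a hit. The other new contact is that of the methylene carbon, and the same structure has C3-C5 at 2.75 Å. The forecast of 2.20 Å for C3-C5 is 0.55 Å shorter than the calculated value. The guess that C3-C5 would be the shorter of the two contacts does not hold. The motion across the saddle point belongs to a single imaginary frequency of 230i cm-1.

How far the bonding has changed at these distances is a question for bond orders; bond orders are Wiberg bond orders in the IAO basis and charges are IAO charges, at B3LYP-D3(BJ)/def2-SVP. In the saddle-point structure, C8-C2 stands at 12% of its change in bond order at the transition state, and C3-C5 stands at 12% of its change in bond order. The alkyne unit keeps a bond order of 2.64 for C2-C5, and the ylide shows a bond order of 1.28 for C8-O7. As for the place of the saddle point on the path, the blind forecast that the transition state would be early holds: this is an early transition state.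

What remains is the height of the climb. For the energies a convention is needed: what follows is free energy (harmonic, 1 atm) at ωB97M-V/def2-TZVP on geometries from B3LYP-D3(BJ)/def2-SVP in the gas phase wherever nothing else is named, with each barrier counted from the complex of the two partners. From the complex to the saddle point the computed profile has a barrier of 6.7 kcal/mol in free energy (harmonic, 1 atm) above the complex of the two partners at ωB97M-V/def2-TZVP//B3LYP-D3(BJ)/def2-SVP in the gas phase. Concerning this height, the blind forecast of 11.0 kcal/mol for the barrier in free energy (harmonic, 1 atm) above the complex of the two partners at ωB97M-V/def2-TZVP//B3LYP-D3(BJ)/def2-SVP in the gas phase lies 4.3 kcal/mol over the calculated value.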